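What sits at the reacting atoms can be read straight off the drawing: `C/[N+:7]([O-:9])=[CH:5]/c1cccc(Cl)c1.C[C:6]#[CH:2]>>C[N:7]1[O:9][C:6](C)=[CH:2][C@H:5]1c1cccc(Cl)c1`. As drawn, from left to right, this step is a 1,3-dipolar cycloaddition of a nitrone to an alkyne.

The nitrone offers three atoms in a row: C5, N7 and O9. C5 carries one hydrogen and a phenyl ring with a chlorine at the meta position, and a double bond joins it to N7. On that aryl ring, one ring carbon separates the carbon attached to C5 from the carbon that holds the chlorine. N7 carries a methyl group and the formal positive charge, so the methyl group and the aryl ring stand on neighbouring atoms of the nitrone. O9 is bonded to N7 alone and holds the formal negative charge.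

The partner is propyne, a three-carbon alkyne with two unlike ends. C2 is the terminal carbon and carries a hydrogen. C6 is the internal carbon and carries a methyl group. A triple bond joins the two.

The drawn product pairs these ends in one particular way. Two bonds form: C5-C2 and O9-C6. In the same step, C5-N7 drops to a single bond and C2-C6 drops to a double bond.

What is new in the product is a five-membered ring with a double bond between C2 and C6, and a stereocentre at C5, drawn as a single configuration. The methyl group of the alkyne now stands on the ring carbon bonded to O9, and the formal charges on N7 and O9 are gone.

In this class two molecules meet at the saddle point; level, geometries and harmonic frequencies: B3LYP-D3(BJ)/def2-SVP, gas phase; both barriers count from the separated molecules. Added here is the change in zero-point energy, the energy that a molecule's vibrations keep even at absolute zero. 11.7 kcal/mol in electronic energy, 12.7 kcal/mol with zero-point energy: a correction of +1.0 kcal/mol. Over 203 counted reactions of the class: a median of +1.1 kcal/mol, +0.8 kcal/mol to +1.4 kcal/mol for four in five. Among these reactions a correction of +1.1 kcal/mol brought the electronic barrier to the one with zero-point energy, within a margin of 0.3 kcal/mol, in at least four cases in five. For this reaction the sum is 12.8 kcal/mol, the computed barrier 12.7 kcal/mol: a gap of 0.1 kcal/mol, inside the margin.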